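Question: for the step `C[O:2][N+:5]([O-:1])([OH:7])[CH:3](C)C>>C[O:2][N:5]=[O:1].C[CH:3](C)[OH:7]`, what does a forecast made from the structures alone say about the barrier, the geometry and the position of the transition state, and what does the calculation give?

The forecaster could see the drawn structures, the list of bonds that change, the level and the medium; it could see no number of the calculation. The reactant `C[O:2][N+:5]([O-:1])([OH:7])[CH:3](C)C` carries four groups on N5: the oxide O1, the methoxy oxygen O2, the hydroxyl oxygen O7 and the isopropyl carbon C3. The formal charges are positive on N5 and negative on O1. The products are `C[O:2][N:5]=[O:1]` and `C[CH:3](C)[OH:7]`, both drawn without formal charges. Between these pictures C3-O7 forms, C3-N5 breaks and O7-N5 breaks, while N5-O1 rises to a double bond. The three reacting atoms C3, N5 and O7 make a ring of three atoms at the saddle point.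

The forecaster pictured the hydroxyl oxygen bridging carbon and nitrogen in a three-centre arrangement. It reasoned that the two methyl groups on the carbon would steady positive character developing there. It reasoned that the oxide and the methoxy oxygen would push electron density toward nitrogen and help it release both partners. The forecaster judged that reorganising the bonding in the three-centre core should still be costly, so it expected its barrier despite the energy that cancelling the formal charges should release. On geometry, the forecaster reasoned that the ring should keep the forming and the breaking bonds engaged at once. It therefore expected a stretched contact between carbon and oxygen, and it expected the bond between oxygen and nitrogen to be stretched beyond an ordinary single bond. On position, the forecaster concluded that the transition state would be central.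

Now the geometry of the calculation. The three-membered ring at the saddle point shows 2.31 Å for C3-O7 and 2.15 Å for C3-N5 and 2.06 Å for O7-N5 at the transition state. For what follows, bond orders are Wiberg bond orders in the IAO basis and charges are IAO charges, at B3LYP-D3(BJ)/def2-SVP on the data set's geometries. The ring bonds appear as C3-O7 with a bond order of 0.28 at the transition state, C3-N5 with a bond order of 0.28 and O7-N5 with a bond order of 0.36. Outside the ring the calculation gives N5-O1 with a bond order of 1.67 and O2-N5 with a bond order of 0.98. The charges are a charge of 0.14 e on C3, a charge of 0.31 e on N5 and a charge of -0.73 e on O7. On how far each bond has come: C3-O7 has made 28% of its change in bond order, C3-N5 has made 67% of its change in bond order, and O7-N5 has made 58% of its change in bond order. Comparing the forming bond with each breaking one, C3-N5 is further along than C3-O7 at the transition state, and at the transition state, O7-N5 is further along than C3-O7. As a single figure, on average the three forming and breaking bonds stand at 51% of their change in bond order at the transition state, and the calculation gives a synchronicity of 0.77 at the transition state.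

The energies need a convention: the level is B3LYP-D3/TZVP in the gas phase and the energies are given in electronic energy, unless something else is named; a barrier is counted from the reactant as the data set optimised it on its own. The energies are the RGD1 data set's own, at B3LYP-D3/TZVP; the set assigned the saddle point to this reaction with a trained classifier and reports no path followed from it at a DFT level; bond orders and charges are ours, at B3LYP-D3(BJ)/def2-SVP on the data set's geometries. The calculation gives a barrier of 48.4 kcal/mol in electronic energy at B3LYP-D3/TZVP in the gas phase (above the reactant as the data set optimised it on its own). For the two sides it gives a reaction energy of -27.8 kcal/mol in electronic energy at B3LYP-D3/TZVP in the gas phase (between the molecules of the two sides, each as the data set optimised it on its own). The back reaction has a reverse barrier of 76.2 kcal/mol in electronic energy at B3LYP-D3/TZVP in the gas phase (above the separate products, each as the data set optimised it on its own).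

The verdicts follow, item by item. On the height: the blind forecast of 38.0 kcal/mol for the barrier in electronic energy at B3LYP-D3/TZVP in the gas phase (above the reactant as the data set optimised it on its own) came out 10.4 kcal/mol too low. On the forming bond: the blind forecast of 2.05 Å for C3-O7 at the transition state came out 0.26 Å too short. On the bond between oxygen and nitrogen: the forecast of 1.75 Å for O7-N5 came out 0.31 Å too short. On the position: the blind forecast that the transition state would be central holds: the transition state is central.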